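`Fc1cc(F)cc(-[n:2]2[n:9][n:7][c:5](-c3ccccc3)[n:4]2)c1`

Groups first. The ring nitrogen N2 carries a phenyl ring with two fluorines, both meta to the carbon that holds N2, and the ring carbon C5 carries a plain phenyl group. N4 stands between them, bonded to N2 and to C5, and has no substituent. N7 and N9 are the other two ring nitrogens, bare as well and joined to each other, with N9 on N2 and N7 on C5.

The step as drawn: `Fc1cc(F)cc(-[n:2]2[n:9][n:7][c:5](-c3ccccc3)[n:4]2)c1>>Fc1cc(F)cc([N-:2][N+:4]#[C:5]c2ccccc2)c1.[N:9]#[N:7]`

So the starting material is a tetrazole: a five-membered ring of four nitrogens and one carbon, going round N2, N9, N7, C5, N4 and back to N2, with an aryl group on each of the two substituted positions.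

Now read across the arrow. The N9 and N7 pair leaves as dinitrogen, a separate molecule, and N9-N7 is the triple bond of that molecule. Two ring bonds break for this, C5-N7 and N2-N9, and no bond forms. Each of those two joins one atom of the departing pair to the part that stays.

What stays is an open chain running from the difluorophenyl group through N2, N4 and C5 to the phenyl group, a nitrile imine. In the drawing, C5-N4 is a triple bond there, N4 carries a formal plus charge and N2 a formal minus charge, so the fragment is neutral overall, with its two charges on neighbouring nitrogens. Both aryl groups keep their bonds to N2 and C5, and no hydrogen moves. One molecule gives two.

Each number in a solvent rests on single points at the gas-phase geometries, in electronic energy at B3LYP-D3(BJ)/def2-SVP, and is set against the gas phase; the barrier is counted from the minimum at the reactant end of the path; up to 0.5 kcal/mol counts as about the same.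

The calculation finds a barrier of 37.1 kcal/mol in the gas phase for this loss of dinitrogen.

With the conductor-like model, acetonitrile raises the barrier by 1.2 kcal/mol; toluene raises it by 0.7 kcal/mol.

With SMD, acetonitrile raises the barrier by 2.2 kcal/mol; toluene raises it by 1.5 kcal/mol.

The two continuum models part most for acetonitrile: SMD gives a barrier 1.0 kcal/mol higher than the conductor-like model.

Charges are IAO charges.

The labelled atoms are the atoms of the tetrazole ring, N2, N9, N7, C5 and N4: at them C5-N7 and N2-N9 break, and C5-N4 and N9-N7 are the triple bonds of the products as drawn.

The labelled atoms bear 0.49 e less charge, whatever its sign, at the transition state than at the reactant end of the path.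

Take 100 steps computed alike whose labelled atoms bear over 0.10 e less charge, signs aside, at the transition state: acetonitrile in the conductor-like model lowers the barrier in 31 of them, leaves it about the same in 35 and raises it in 34; this step is among the 34 with the higher barrier; in SMD acetonitrile raises this step's barrier.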